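`C[C@@H:4](c1cccnc1)/[CH:9]=[CH:1]\[CH:8]=[CH2:2]`

Let me start with the bonds. H4-C4 breaks. H4-C2 forms. That is one hydrogen leaving the carbon that carries the methyl group and the pyridyl ring, and arriving at the terminal methylene of the chain. I write the reactant as `C[C@@H:4](c1cccnc1)/[CH:9]=[CH:1]\[CH:8]=[CH2:2]` and the product as `C/[C:4](c1cccnc1)=[CH:9]\[CH:1]=[CH:8]/[CH3:2]`.

Now the chain between the two ends. C4-C9 rises to a double bond. C9-C1 drops to a single bond. C1-C8 rises to a double bond. C8-C2 drops to a single bond. The two double bonds slide along by one position, and C2 ends as a methyl group. One molecule, one step, no partner.

What is open? How high is the saddle point above the reactant? And which number do I mean when I say "the barrier"? I fix the convention before I quote anything: unless something else is named, an energy here is an electronic energy at ωB97M-V/def2-TZVP on geometries from B3LYP-D3(BJ)/def2-SVP in the gas phase, and a barrier is counted from the reactant at its lowest located minimum.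

In that convention the calculation finds a barrier of 37.1 kcal/mol in electronic energy above the reactant at its lowest located minimum at ωB97M-V/def2-TZVP//B3LYP-D3(BJ)/def2-SVP in the gas phase. I take this as my reference and move through the kinds of energy one at a time.

The next kind gives a barrier of 34.2 kcal/mol in electronic energy with zero-point energy above the reactant at its lowest located minimum at ωB97M-V/def2-TZVP//B3LYP-D3(BJ)/def2-SVP in the gas phase. Zero-point energy is the vibrational energy that a molecule keeps even in its ground vibrational state.

Then enthalpy. Here going from electronic energy to enthalpy at B3LYP-D3(BJ)/def2-SVP in the gas phase lowers the barrier, counted from the reactant at its lowest located minimum, by 3.7 kcal/mol. The saddle point then stands at a barrier of 33.5 kcal/mol in enthalpy above the reactant at its lowest located minimum at ωB97M-V/def2-TZVP//B3LYP-D3(BJ)/def2-SVP in the gas phase.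

Then free energy, with all modes harmonic. For this kind, going from electronic energy to free energy (harmonic, 1 atm) at B3LYP-D3(BJ)/def2-SVP in the gas phase lowers the barrier, counted from the reactant at its lowest located minimum, by 1.1 kcal/mol.

What does the treatment of the low modes do? With that treatment switched on, I get a barrier of 35.3 kcal/mol in free energy (low modes after Grimme, 1 atm) above the reactant at its lowest located minimum at ωB97M-V/def2-TZVP//B3LYP-D3(BJ)/def2-SVP in the gas phase.

Now the starting point of the count. Everything up to here was counted from the lowest minimum of the reactant. The path itself ends in a minimum of its own on the reactant side. Counted from there, the same saddle point has a barrier of 34.7 kcal/mol in electronic energy above the minimum at the reactant end of the path at ωB97M-V/def2-TZVP//B3LYP-D3(BJ)/def2-SVP in the gas phase.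

One item is left, the standard state. I go back to the harmonic free energy and change only that, and the step shows a barrier of 36.0 kcal/mol in free energy (harmonic, 1 M) above the reactant at its lowest located minimum at ωB97M-V/def2-TZVP//B3LYP-D3(BJ)/def2-SVP in the gas phase.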